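In `[N-:4]=[N+:7]=[O:1].C[Si](C)(C)O[CH:2]=[CH2:8]>>C[Si](C)(C)O[C@@H:2]1[O:1][N:7]=[N:4][CH2:8]1` the one substituent on the reacting atoms is a trimethylsilyloxy group on C2 of the alkene: its oxygen is joined straight to C2, and C2 carries one hydrogen besides. Next door, C8 is a plain methylene end with two hydrogens. Three methyl groups on the silicon complete this partner, the trimethylsilyl ether of vinyl alcohol, and its one carbon-carbon double bond is C2-C8. The other partner is nitrous oxide, a chain of three atoms with N7 in the middle. N7 carries a formal positive charge, the end atom N4 a formal negative charge, and O1 stands at the other end, double-bonded to N7. Neither starting molecule holds a ring. Two bonds form: O1-C2 joins the oxygen end of the chain to the substituted carbon, and N4-C8 joins the nitrogen end to the methylene carbon. C2-C8 drops to a single bond, and O1-N7 drops to a single bond. The product holds a new five-membered ring. C2 now bears two oxygens, C8 now bears a nitrogen, and N4 and N7 carry no formal charge.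

Of this reaction's class 32 reactions are computed by us and summarised on a card (the numbers of one class's reactions, counted together); each is, as drawn, a 1,3-dipolar cycloaddition of nitrous oxide to an alkene; they all pair nitrous oxide with N-allylmaleimide, or a monosubstituted or 1,1-disubstituted alkene; for each the path counted is the one that bonds the substituted carbon of the alkene to the oxygen end of the dipole. Measured from the separated molecules, every barrier here is an electronic energy at ωB97M-V/def2-TZVP//B3LYP-D3(BJ)/def2-SVP in the gas phase. Half of the card's barriers lie under 27.8 kcal/mol, half over it; the middle eight tenths reach from 27.0 kcal/mol to 28.4 kcal/mol. On its own members, one left out at a time, the card's estimate errs by 0.6 kcal/mol on the mean and stays within two kcal/mol for 97% of them. The other members' median gives this reaction 27.8 kcal/mol. The calculation on this reaction itself puts the barrier at 27.0 kcal/mol. The range of eight in ten of the card's barriers has this one at its lower edge, within 0.1 kcal/mol of that end. The estimate came out 0.8 kcal/mol too high, a miss larger than the card's mean error of 0.6 kcal/mol. At the saddle point, for O1-C2 the card's middle eight tenths run from 2.11 Å to 2.23 Å, the card's estimate is 2.12 Å, the calculated length 2.22 Å; for N4-C8 the card's middle eight tenths run from 1.91 Å to 2.01 Å, the card's estimate is 1.97 Å, the calculated length 1.97 Å.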